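The question is which bonds change in the step `c1ccc(C[C@@H:1]2[CH:3]=[CH:4][O:9]2)cc1>>c1ccc(C/[CH:1]=[CH:3]/[CH:4]=[O:9])cc1` and how high its barrier stands.

On the left, `[CH:4]1=[CH:3][C@@H:1](Cc2ccccc2)[O:9]1` is a four-membered ring of three carbon atoms and one oxygen atom. C1 is the saturated ring carbon: it carries one hydrogen and the benzyl group, and it is bonded to O9 and to C3. C3 and C4 each carry one hydrogen and are joined by the double bond of the ring. C4 is bonded to O9 as well, and O9 links C4 and C1 to close the ring. The phenyl ring stands on the methylene carbon attached to C1, and it is drawn the same on both sides of the arrow. On the right, `[O:9]=[CH:4]/[CH:3]=[CH:1]/Cc1ccccc1` is an open chain. It runs from the phenyl ring through the methylene carbon to C1, C3 and C4, and it ends in the aldehyde group at C4, with O9 as the carbonyl oxygen. The double bond of the chain lies between C1 and C3 and is drawn trans. C1 carries a defined configuration on the left and is a doubly bonded carbon on the right, with its stereocentre gone.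

Reading the two drawings side by side gives the change. O9-C1 breaks, and that is the one bond lost in this step. O9-C4 rises to a double bond. C3-C1 rises to a double bond. C4-C3 drops to a single bond. The step forms no bond between atoms that were apart: the carbon chain of the product is the carbon skeleton of the reactant, opened at oxygen. The methylene carbon and the phenyl ring keep their bonds. What stays to be settled is the height of the barrier for this ring opening.

Each number in a solvent rests on single points at the gas-phase geometries, in electronic energy at B3LYP-D3(BJ)/def2-SVP, and is set against the gas phase; the barrier is counted from the minimum at the reactant end of the path; up to 0.5 kcal/mol counts as about the same. The calculation finds a barrier of 22.8 kcal/mol in the gas phase. In the conductor-like model acetonitrile lowers the barrier by 1.3 kcal/mol and toluene lowers it by 0.7 kcal/mol. In SMD acetonitrile lowers the barrier by 1.0 kcal/mol and toluene lowers it by 0.5 kcal/mol: the second counts as about the same as in the gas phase. Which of the two continuum models is used, the conductor-like one or SMD, moves the barrier by no more than 0.5 kcal/mol for either solvent. Charges are IAO charges. The labelled atoms are C1, C3, C4 and O9, the ring atoms of the reactant as drawn, and the bonds that change at them are O9-C1, which breaks, O9-C4 and C3-C1, which each rise to a double bond, and C4-C3, which drops to a single bond. At the transition state the labelled atoms bear 0.16 e more charge, signs aside, than at the reactant end of the path. Take 100 steps computed alike whose labelled atoms bear over 0.10 e more charge, signs aside, at the transition state: acetonitrile in the conductor-like model lowers the barrier in 64 of them, leaves it about the same in 20 and raises it in 16; this step is among the 64 with the lower barrier; in SMD acetonitrile lowers this step's barrier.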